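The starting molecule is an aryl ether: a benzene ring that carries a nitro group and, opposite to it, an oxygen bound to a crotyl chain. The product is a cyclohexadienone that bears the rearranged chain, now attached through its methyl-bearing carbon and ending in a vinyl group, on the ring carbon next to the carbonyl group. The labelled reaction is `C/[CH:3]=[CH:6]/[CH2:7][O:5][c:4]1cc[c:10]([N+](=O)[O-])[cH:9][cH:2]1>>C[C@H:3]([CH:6]=[CH2:7])[C@@H:2]1[C:4](=[O:5])C=C[C:10]([N+](=O)[O-])=[CH:9]1`. One bond forms, C2-C3, and one bond breaks, O5-C7.

Bond by bond, the Wiberg order (IAO basis, at B3LYP-D3(BJ)/def2-SVP) at the reactant end of the path, then at the transition state, then at the product end: C2-C3 0.00, 0.34, 0.93; O5-C7 0.93, 0.15, 0.00; C4-O5 1.10, 1.56, 1.79; C7-C6 1.03, 1.64, 1.97; C2-C4 1.35, 1.13, 0.95; C6-C3 1.91, 1.32, 1.01; C2-C9 1.45, 1.31, 1.04; C9-C10 1.38, 1.48, 1.72.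

O5-C7 joins the ether oxygen to the methylene group of the chain, and C2-C3 joins a ring carbon beside the oxygen-bearing carbon to the alkene carbon that holds the methyl group; in the calculation, at the transition state O5-C7, which breaks, has gone through 84% of its change in bond order, the most among the bonds that form or break, and C2-C3, which forms, through 36%, the least. A synchronicity of 1 would mean that the bonds that form or break (C2-C3 and O5-C7) have all gone through the same share of their change in bond order at the transition state; it is 0.60, and the bonds that only change their order are not counted in it. The transition state has a single imaginary frequency of 257i cm-1; of the stretching of the two forming and breaking bonds in that mode C2-C3 makes up the largest share, 65%.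

Again reactant end, transition state, product end of the path: the labelled atoms' IAO charges, at B3LYP-D3(BJ)/def2-SVP, in e: C2 -0.20, -0.18, -0.16; C4 0.23, 0.30, 0.35; O5 -0.32, -0.45, -0.41; C7 -0.04, -0.17, -0.29; C6 -0.17, -0.15, -0.13; C3 -0.11, -0.02, -0.07; C9 -0.11, -0.11, -0.07; C10 0.01, 0.01, 0.01.

O5 is the ether oxygen of the reactant and the carbonyl oxygen of the product; C7 is the methylene carbon attached to it in the reactant and the terminal alkene carbon of the vinyl group in the product. The computed charges show that among the labelled atoms O5 and C7 have become more negative on the way to the transition state, by 0.13 e and 0.13 e, more than any other. Reactant end of the path, transition state, product end: in that order, the sum of the Wiberg orders of the changing bonds that end at one atom: O5 (O5-C7 and C4-O5): 2.03, 1.71, 1.79, the transition state's neither the lowest nor the highest of the three by as much as 0.10; C7 (O5-C7 and C7-C6): 1.96, 1.79, 1.97, the transition state's the lowest of the three.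

For the transition state, in which six of the labelled atoms form a ring of boat shape, with C9-C10 outside that ring, the calculation gives a 43.3 kcal/mol barrier in electronic energy above the reactant at its lowest located minimum at ωB97M-V/def2-TZVP//B3LYP-D3(BJ)/def2-SVP in the gas phase.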